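Note to self: start with what hangs on the reacting atoms. In `Cl[C:4]#[N+:9][O-:6]`, C4 carries chlorine and is triply bonded to N9; N9 bears the formal plus charge, and O6 on its other side bears the formal minus charge. In `C/[N:8]=[CH:1]/CC(F)F`, N8 carries a methyl group and is double-bonded to C1, while C1 carries one hydrogen and a methylene group that leads on to a difluoromethyl end. The whole step as drawn: `Cl[C:4]#[N+:9][O-:6].C/[N:8]=[CH:1]/CC(F)F>>C[N:8]1[C:4](Cl)=[N:9][O:6][C@@H:1]1CC(F)F`. As drawn, from left to right, this step is a 1,3-dipolar cycloaddition of a nitrile oxide to an imine. The product `C[N:8]1[C:4](Cl)=[N:9][O:6][C@@H:1]1CC(F)F` is one neutral molecule with a ring of five atoms, in the order N8, C4, N9, O6, C1. Two bonds are new: C4-N8 forms between the nitrile oxide carbon and the imine nitrogen, and O6-C1 forms between the oxygen and the imine carbon. Nothing breaks outright as drawn. C4-N9 is drawn triple on the left and double on the right, and N8-C1 drops to a single bond. The formal charges on N9 and O6 are gone on the product side. C1 is now a stereocentre, drawn with one configuration, and bears O6, N8, hydrogen and the methylene group. Both levels are run on one set of geometries, from B3LYP-D3(BJ)/def2-SVP; electronic energies in the gas phase are used throughout; each reaction energy is taken between the separate, relaxed molecules of the two sides. This step's reaction energy reads -51.8 kcal/mol at B3LYP-D3(BJ)/def2-SVP and -55.9 kcal/mol at ωB97M-V/def2-TZVP: a shift of -4.1 kcal/mol. Over 74 counted steps of this class, shifts run from -6.1 kcal/mol to -3.9 kcal/mol in eight cases of ten, with a median of -4.7 kcal/mol; among those counted, this step lies inside that span. With a further step of this class in hand, its reaction energy at B3LYP-D3(BJ)/def2-SVP less 4.7 kcal/mol stands for the one at ωB97M-V/def2-TZVP, usually to within 1.4 kcal/mol (how far the span above reaches from its median); the margin is on the shift between the two levels alone, not on how accurate either level is. For this step the rule yields -51.8 kcal/mol less 4.7 kcal/mol, that is -56.5 kcal/mol; the calculation at ωB97M-V/def2-TZVP has -55.9 kcal/mol; the difference, 0.6 kcal/mol, is inside the margin.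

How often such an estimate holds was counted on some computed cases of the class; for further cases it may hold less often.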